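`[BH3-:9][NH3+:3].N#CC[N:4]=[CH2:5]>>[BH2:9][NH2:3].N#CC[NH:4][CH3:5]`

`[BH3-:9][NH3+:3].FC(F)(F)c1ccc([N:4]=[CH2:5])cc1>>[BH2:9][NH2:3].FC(F)(F)c1ccc([NH:4][CH3:5])cc1`

Taken from left to right as drawn, the one reaction is a transfer of two hydrogens from an amine borane to an imine and so is the other.

Same in both members: the left-hand side has the amine borane, B9 bonded to N3, with H9 on B9 and H3 on N3, and the right-hand side has the boron-nitrogen molecule that lacks H9 and H3. Beside the amine borane, each left-hand side has an imine with a methylene end, C5 double-bonded to N4. Each right-hand side has an amine instead, with the former H3 on N4 and the former H9 on C5, which makes C5 a methyl carbon. The right-hand side of both members has two bonds that the left-hand side lacks, H3-N4 and H9-C5. Two bonds are gone, H3-N3 and B9-H9. C5-N4 drops to a single bond.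

The one group that is changed sits directly on N4, an atom whose bonds change, on both sides of each reaction. In the cyanomethyl member, a methylene carbon is the atom on N4, and the cyano group stands on that carbon. In the 4-(trifluoromethyl)phenyl member, a ring carbon is the atom on N4, and the trifluoromethyl group stands on the ring carbon opposite it.

Lower means further towards the negative; at 1.0 kcal/mol or less apart, two reaction energies are too close to call; what is compared throughout is the electronic reaction energy at B3LYP-D3(BJ)/def2-SVP; both reaction energies are defined alike: the difference between the separate, relaxed molecules of the two sides, with the left-hand side subtracted; structures are not part of the comparison: reactants and products are the gas-phase ones in both media.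

The reaction energies in the gas phase are -35.3 kcal/mol (the cyanomethyl member) and -37.5 kcal/mol (the 4-(trifluoromethyl)phenyl member): the 4-(trifluoromethyl)phenyl member is lower in reaction energy by 2.2 kcal/mol.

In a conductor-like polarizable continuum model of acetonitrile the reaction energy of the cyanomethyl member is -23.8 kcal/mol and that of the 4-(trifluoromethyl)phenyl member -27.8 kcal/mol; the difference comes to 4.0 kcal/mol, and the lower value belongs to the 4-(trifluoromethyl)phenyl member.

Subtracting the cyanomethyl member's reaction energy from the 4-(trifluoromethyl)phenyl member's gives the energy of a formal exchange: the 4-(trifluoromethyl)phenyl member's reaction forwards, the cyanomethyl member's backwards.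

As the medium changes, the cyanomethyl member's reaction energy shifts by +11.5 kcal/mol, the 4-(trifluoromethyl)phenyl member's by +9.7 kcal/mol; the difference was -2.2 kcal/mol and becomes -4.0 kcal/mol: a change of 1.8 kcal/mol.

Within the class (151 counted pairs from 125 reactions), this change of medium shifts a reaction energy by 10.8 kcal/mol and the difference within a pair by 0.5 kcal/mol, median sizes; in eight pairs out of ten the difference changes by at most 1.1 kcal/mol; for the 95 pairs that can be ranked in the gas phase, the ranking in the conductor-like model of acetonitrile is the same in 91, reversed in none and too close to call in 4; this pair was itself counted.

Looking ahead to the next pair of this class, take the difference in the conductor-like model of acetonitrile to be its value in the gas phase: within 1.1 kcal/mol of that value eight times out of ten; in 91 of the 95 ranked pairs the lower member stays the same; the 0.5 kcal/mol of a difference compares with 10.8 kcal/mol for a reaction energy on its own: at least double; the 1.1 kcal/mol reflects how the differences scatter, not how accurate the continuum model is.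

The rule, applied to this pair, misses by 1.8 kcal/mol, outside the 1.1 kcal/mol allowed; the 4-(trifluoromethyl)phenyl member stays the lower member, in the gas phase and in the conductor-like model of acetonitrile.

How often such an estimate holds was counted on some computed cases of the class; for further cases it may hold less often.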